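In `C[S@:7](=[O:3])[S:2][CH2:8]c1ccccc1>>C[S:7][OH:3].c1ccc([CH:8]=[S:2])cc1` one bond has to be made and two have to be broken: H8-O3 forms, H8-C8 breaks and S2-S7 breaks. As drawn, from left to right, this step is a syn elimination of a thiosulfinate over five centres, giving a thiocarbonyl compound and a sulfenic acid. In the reactant `C[S@:7](=[O:3])[S:2][CH2:8]c1ccccc1`, S7 carries a methyl group and a double bond to O3, S2 bridges S7 and C8, and C8 bears a phenyl ring and H8. Two further bonds have to change as well: C8-S2 rises to a double bond, and S7-O3 drops to a single bond. The products are `CSO` and `S=Cc1ccccc1`.

The saddle point and the minima on both sides were optimised at B3LYP-D3(BJ)/def2-SVP, and every other level here is a single point on those geometries. At that saddle point the reacting atoms H8, O3, S7, S2 and C8 form a ring of five atoms.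

A sceptic wants three things settled before quoting any barrier for this step. How high is it at the level of the geometry itself? What do the other levels give on those geometries? And how far does each of them stand from the geometry's own level?

Unless something else is named, an energy here is an electronic energy at B3LYP-D3(BJ)/def2-SVP in the gas phase, and a barrier is counted from the reactant at its lowest located minimum. The step has a 15.1 kcal/mol barrier in electronic energy above the reactant at its lowest located minimum at B3LYP-D3(BJ)/def2-SVP in the gas phase. Is that number tied to the basis set? Changing the basis set alone gives the step a 19.6 kcal/mol barrier in electronic energy above the reactant at its lowest located minimum at B3LYP-D3(BJ)/6-31G(d)//B3LYP-D3(BJ)/def2-SVP in the gas phase. And what does a change of functional on that basis set give? There the calculation arrives at a 20.5 kcal/mol barrier in electronic energy above the reactant at its lowest located minimum at M06-2X/6-31G(d)//B3LYP-D3(BJ)/def2-SVP in the gas phase. Then the basis set changes again, and the step has a 19.7 kcal/mol barrier in electronic energy above the reactant at its lowest located minimum at M06-2X/6-311+G(d,p)//B3LYP-D3(BJ)/def2-SVP in the gas phase. Two levels remain. A further functional with a basis set of its own brings a 22.1 kcal/mol barrier in electronic energy above the reactant at its lowest located minimum at PBE0-D3(BJ)/def2-TZVP//B3LYP-D3(BJ)/def2-SVP in the gas phase. The last level, on the basis set of the geometry, brings an 18.5 kcal/mol barrier in electronic energy above the reactant at its lowest located minimum at ωB97X-D/def2-SVP//B3LYP-D3(BJ)/def2-SVP in the gas phase.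

Now the reaction energies, level by level in the same order. The geometry's own level has a reaction energy in electronic energy between the separate, relaxed molecules of the two sides at B3LYP-D3(BJ)/def2-SVP in the gas phase that comes to 12.6 kcal/mol. The second basis set brings a reaction energy in electronic energy between the separate, relaxed molecules of the two sides at B3LYP-D3(BJ)/6-31G(d)//B3LYP-D3(BJ)/def2-SVP in the gas phase that comes to 14.6 kcal/mol. Next stands a reaction energy in electronic energy between the separate, relaxed molecules of the two sides at M06-2X/6-31G(d)//B3LYP-D3(BJ)/def2-SVP in the gas phase that comes to 10.9 kcal/mol, and then a reaction energy in electronic energy between the separate, relaxed molecules of the two sides at M06-2X/6-311+G(d,p)//B3LYP-D3(BJ)/def2-SVP in the gas phase that comes to 8.3 kcal/mol. The last two levels give a reaction energy in electronic energy between the separate, relaxed molecules of the two sides at PBE0-D3(BJ)/def2-TZVP//B3LYP-D3(BJ)/def2-SVP in the gas phase that comes to 23.4 kcal/mol and a reaction energy in electronic energy between the separate, relaxed molecules of the two sides at ωB97X-D/def2-SVP//B3LYP-D3(BJ)/def2-SVP in the gas phase that comes to 10.6 kcal/mol.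

One question is left: how far does each barrier stand from the geometry's own level? Start with the change of basis set. Set against B3LYP-D3(BJ)/def2-SVP, B3LYP-D3(BJ)/6-31G(d)//B3LYP-D3(BJ)/def2-SVP raises the barrier, counted from the reactant at its lowest located minimum, by 4.5 kcal/mol, both in electronic energy in the gas phase. Next come the two levels that share a functional. Set against B3LYP-D3(BJ)/def2-SVP, M06-2X/6-31G(d)//B3LYP-D3(BJ)/def2-SVP raises the barrier, counted from the reactant at its lowest located minimum, by 5.4 kcal/mol, both in electronic energy in the gas phase. For the second of them, set against B3LYP-D3(BJ)/def2-SVP, M06-2X/6-311+G(d,p)//B3LYP-D3(BJ)/def2-SVP raises the barrier, counted from the reactant at its lowest located minimum, by 4.6 kcal/mol, both in electronic energy in the gas phase. The last two levels remain. Set against B3LYP-D3(BJ)/def2-SVP, PBE0-D3(BJ)/def2-TZVP//B3LYP-D3(BJ)/def2-SVP raises the barrier, counted from the reactant at its lowest located minimum, by 7.0 kcal/mol, both in electronic energy in the gas phase. On the geometry's own basis set, set against B3LYP-D3(BJ)/def2-SVP, ωB97X-D/def2-SVP//B3LYP-D3(BJ)/def2-SVP raises the barrier, counted from the reactant at its lowest located minimum, by 3.4 kcal/mol, both in electronic energy in the gas phase. Outside that comparison, ωB97M-V/def2-TZVP, which benchmarks usually find more accurate, gives this step a barrier of 25.9 kcal/mol and a reaction energy of +18.7 kcal/mol on the same geometries.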